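Notes for later, starting from the drawing: `Oc1ccc([C@H:9]2[CH:4]=[CH:1][CH2:3]2)cc1>>Oc1ccc(/[CH:9]=[CH:4]\[CH:1]=[CH2:3])cc1`. On the left is a cyclobutene carrying one substituent, a phenol ring joined through the carbon para to its hydroxy group. The ring of the cyclobutene is four-membered. The aryl group stands on C9, a saturated ring carbon that also bears one hydrogen and is a stereocentre as drawn. On one side of C9 is C4, an alkene carbon with one hydrogen, double-bonded to C1, which also bears one hydrogen. On the other side of C9 is C3, the ring methylene, joined to C1. Going round the ring, the order is C9, C4, C1, C3 and back to C9. The hydroxy group is outside this set of atoms, on the far end of the benzene ring.

On the right the ring is gone. The four carbons now form an open chain, with the aryl group on C9 and a methylene end at C3. Both sides have the same atoms, so this is an isomerisation of one molecule with no partner. Comparing the two drawings, one connection is lost, C9-C3, and no new connection appears. The rest is a change of bond order along the chain: the single alkene of the ring gives way to a diene. C9-C4 is drawn cis, with the aryl group and C1 on the same side of it, and it is conjugated with the benzene ring as well as with C1-C3.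

The question for this step: how high is the barrier to opening the ring at C9-C3?

No structure was relaxed in a solvent: each number there rests on single points at the gas-phase geometries and is set against the gas phase; energies are electronic, at B3LYP-D3(BJ)/def2-SVP, the barrier counted from the minimum at the reactant end of the path; 0.5 kcal/mol or less counts as about the same. The calculation finds a barrier of 35.9 kcal/mol in the gas phase for opening the cyclobutene ring. With the conductor-like model, acetonitrile lowers the barrier by 0.2 kcal/mol; toluene lowers it by 0.1 kcal/mol: both count as about the same as in the gas phase. With SMD, acetonitrile raises the barrier by 0.3 kcal/mol; toluene raises it by 0.5 kcal/mol: both count as about the same as in the gas phase. Between the conductor-like model and SMD the barrier differs most for toluene: by 0.6 kcal/mol, SMD's being the higher. The charges are IAO charges. The labelled atoms are the four ring carbons as drawn, C9 with the aryl group, C4 and C1 of the alkene, and C3 of the methylene: C9-C3 breaks, C9-C4 and C1-C3 each rise to a double bond, and C4-C1 drops to a single bond. At the transition state the labelled atoms bear about as much charge, signs aside, as at the reactant end of the path. Of every 100 steps computed alike whose labelled atoms bear about as much charge, signs aside, at the transition state, acetonitrile in the conductor-like model lowers the barrier in 48, leaves it about the same in 35 and raises it in 17: this step is one of the 35 with about the same barrier; in SMD acetonitrile leaves this step's barrier about the same.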